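Let us put the step on the board: `COC(=O)[N-:4][N+:3](C)=[CH2:5].CO[C:1](C)=[CH2:6]>>COC(=O)[N:4]1[N:3](C)[CH2:5][CH2:6][C@:1]1(C)OC`. We start with the groups. N4 carries the ester group and is bonded to N3, which carries a methyl group and is doubly bonded to the methylene end C5. N3 is drawn with a positive charge and N4 with a negative one. On the other partner, C1 carries a methoxy group and a methyl group, and C6 is a bare methylene. Bonds C5-C6 and N4-C1 form, and a five-membered ring closes. C5-N3 drops to a single bond, and so does C6-C1.

As drawn, from left to right, this step is a 1,3-dipolar cycloaddition of an azomethine imine to an alkene.

What should we look for from the structures alone? The forecaster reasoned that the methoxy group would make C6 the nucleophilic end of the alkene. One would expect C5 beside the cationic nitrogen to be the electrophilic end of the dipole. N4 should be the nucleophilic end, though the ester group would temper it. The forecaster expected this matched pairing to keep the barrier down. It also expected a cost from N4 reaching a carbon already carrying two groups. For the overall energy, the forecaster reasoned that two sigma bonds in place of two pi bonds should release a great deal. It expected a neutral saturated ring to lie well below a charge-separated dipole. The forecaster thought the stabilization lost from both partners and the quaternary center would hold that back.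

Now we want a number. Unless something else is named, barriers are counted from the separated molecules and given in electronic energy, in the gas phase, at ωB97M-V/def2-TZVP//B3LYP-D3(BJ)/def2-SVP. For this exo saddle point the calculation finds a barrier that comes to 7.2 kcal/mol above the separated molecules, in electronic energy at ωB97M-V/def2-TZVP//B3LYP-D3(BJ)/def2-SVP in the gas phase. Endo and exo go by the alkene's methyl group here, and not by its ether group. The blind forecast of 13.0 kcal/mol for the barrier in electronic energy above the separated molecules at ωB97M-V/def2-TZVP//B3LYP-D3(BJ)/def2-SVP in the gas phase was 5.8 kcal/mol too high.

Let us walk through the kinds of energy on the board. Zero-point energy is the vibrational energy that a molecule keeps even in its lowest state. With it included, we write a barrier that comes to 8.5 kcal/mol above the separated molecules, in electronic energy with zero-point energy at ωB97M-V/def2-TZVP//B3LYP-D3(BJ)/def2-SVP in the gas phase. Enthalpy comes next, with a barrier that comes to 8.1 kcal/mol above the separated molecules, in enthalpy at ωB97M-V/def2-TZVP//B3LYP-D3(BJ)/def2-SVP in the gas phase. Free energy then brings us to a barrier that comes to 21.7 kcal/mol above the separated molecules, in free energy (harmonic, 1 atm) at ωB97M-V/def2-TZVP//B3LYP-D3(BJ)/def2-SVP in the gas phase. Treating the low modes after Grimme, we reach a barrier that comes to 22.1 kcal/mol above the separated molecules, in free energy (low modes after Grimme, 1 atm) at ωB97M-V/def2-TZVP//B3LYP-D3(BJ)/def2-SVP in the gas phase. Changing the standard state, with harmonic modes, we arrive at a barrier that comes to 19.8 kcal/mol above the separated molecules, in free energy (harmonic, 1 M) at ωB97M-V/def2-TZVP//B3LYP-D3(BJ)/def2-SVP in the gas phase. With that same standard state and the Grimme treatment, our entry is a barrier that comes to 20.2 kcal/mol above the separated molecules, in free energy (low modes after Grimme, 1 M) at ωB97M-V/def2-TZVP//B3LYP-D3(BJ)/def2-SVP in the gas phase.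

Where does the step lead? The path ends with a reaction energy that comes to -48.7 kcal/mol between the minima at the two ends of the path, in electronic energy at ωB97M-V/def2-TZVP//B3LYP-D3(BJ)/def2-SVP in the gas phase. We also note a reaction energy that comes to -42.7 kcal/mol between the minima at the two ends of the path, in electronic energy at B3LYP-D3(BJ)/def2-SVP in the gas phase. The two sides apart have a reaction energy that comes to -49.5 kcal/mol between the separate, relaxed molecules of the two sides, in electronic energy at ωB97M-V/def2-TZVP//B3LYP-D3(BJ)/def2-SVP in the gas phase. The blind forecast of -38.0 kcal/mol for the reaction energy in electronic energy between the separate, relaxed molecules of the two sides at ωB97M-V/def2-TZVP//B3LYP-D3(BJ)/def2-SVP in the gas phase was 11.5 kcal/mol too high.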